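The bonds to be made and broken in `C[C:5]#[CH:1].CC[S:8][OH:7]>>CC[S@:8]([C:5](C)=[CH2:1])=[O:7]` are three: O7-H7 breaks, H7 goes over to the terminal carbon C1 in the new bond C1-H7, and S8 joins the inner alkyne carbon C5 in the new bond C5-S8. One reactant is propyne, a terminal alkyne: its triple bond joins C1 and C5, C1 carries one hydrogen, and C5 carries a methyl group. The other reactant is ethanesulfenic acid, in which S8 carries an ethyl group and is singly bonded to O7, and O7 carries H7. The product is a vinyl sulfoxide: C1 is now a methylene end, C5 now bears sulfur beside its methyl group, C1-C5 drops to a double bond, and O7, with its hydrogen gone, is doubly bonded to S8, a stereocentre as drawn.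

For this reaction's class there is a card (a summary in numbers, counted over reactions of one class), made from 38 reactions that we computed ourselves; as drawn, each is a syn addition of a sulfenic acid to an alkyne over five centres, giving the vinyl sulfoxide; these reactions all pair ethyne or a terminal alkyne with methanesulfenic acid or another sulfenic acid; each holds 5 to 9 non-hydrogen atoms in all. Among the card's reactions the group on the triple bond and the group on the sulfur of a sulfenic acid change. Electronic energies throughout, at ωB97M-V/def2-TZVP//B3LYP-D3(BJ)/def2-SVP in the gas phase; barriers are measured from the separated molecules. Eight of ten barriers of the card lie between 8.6 kcal/mol and 15.7 kcal/mol; the median is 13.2 kcal/mol. With each member left out in turn, the median of the others misses its barrier by 1.9 kcal/mol on the mean and comes within two kcal/mol for 61% of them. The estimate for this reaction is 13.1 kcal/mol: the median of the members beside it. For this reaction the calculation gives a barrier of 14.0 kcal/mol. Of the card's barriers eight in ten fill a range, and this one lies inside it. The estimate is 0.9 kcal/mol too low; this miss is smaller than the card's mean error, 1.9 kcal/mol. At the saddle point, C1-H7 spans 1.43 Å to 1.59 Å over the card's middle eight tenths, is estimated at 1.46 Å and calculated at 1.44 Å; C5-S8 spans 2.32 Å to 2.42 Å over the card's middle eight tenths, is estimated at 2.38 Å and calculated at 2.39 Å; O7-H7 spans 1.08 Å to 1.17 Å over the card's middle eight tenths, is estimated at 1.15 Å and calculated at 1.17 Å.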